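In the methyl member, `C[C:1]([CH:8]=[CH2:6])=[CH2:5].N#C[C:9](C#N)=[CH2:3]>>C[C:1]1=[CH:8][CH2:6][CH2:3][C:9](C#N)(C#N)[CH2:5]1`, a methyl group stands on C1; the chloro member, `Cl[C:1]([CH:8]=[CH2:6])=[CH2:5].N#C[C:9](C#N)=[CH2:3]>>N#C[C:9]1(C#N)[CH2:5][C:1](Cl)=[CH:8][CH2:6][CH2:3]1`, carries a chlorine atom at that position and is otherwise the same. C1 is bonded to C5 and C8 and receives no new bond, so the group sits next to C5, a reacting atom, while C6 stands beyond C8. On the other partner, both cyano groups sit on C9, and C3 is a bare methylene end. Two bonds form, C6-C3 and C5-C9, and a six-membered ring closes. In the same step C8-C1 rises to a double bond, while C1-C5, C6-C8 and C3-C9 each drop to a single bond. Both products keep the varied group on the ring alkene at C1, with the two cyano groups on C9.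

From these structures the forecaster reasoned that the two cyano groups would make the alkene strongly electron-poor. It reasoned that the barrier should depend chiefly on the electron richness of the diene. The forecaster expected the methyl group to act as a mild donor that raises the electron density on C5 and C6. The forecaster thought that the lone pair of chlorine would donate into the diene, but that strong inductive withdrawal would largely cancel this donation. The forecaster concluded that the methyl member should have the lower barrier. It expected a group remote from the forming bonds to open a limited gap between the members.

What follows is electronic energy at ωB97M-V/def2-TZVP on geometries from B3LYP-D3(BJ)/def2-SVP in the gas phase, with each barrier counted from the separated molecules, wherever nothing else is named. The blind forecast that the methyl member would have the lower barrier holds: the barrier in electronic energy above the separated molecules at ωB97M-V/def2-TZVP//B3LYP-D3(BJ)/def2-SVP in the gas phase for the chloro member, 16.1 kcal/mol, is higher than that for the methyl member, 13.7 kcal/mol. As for the size of the difference, the blind forecast of 1.5 kcal/mol for the gap by which the methyl member would lie below the other, both barriers taken in electronic energy above the separated molecules at ωB97M-V/def2-TZVP//B3LYP-D3(BJ)/def2-SVP in the gas phase, came out 0.9 kcal/mol too small, which counts as a hit. From one member to the other, the barrier in electronic energy above the separated molecules at ωB97M-V/def2-TZVP//B3LYP-D3(BJ)/def2-SVP in the gas phase of the chloro member lies 2.4 kcal/mol above that of the methyl member.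

The transition states come next, one bond at a time. Bond orders are Wiberg bond orders in the IAO basis and charges are IAO charges, at B3LYP-D3(BJ)/def2-SVP. The group on C1 stands next to C5, and the next bond to ask about is C5-C9. C5-C9 at the transition state of the methyl member, 2.65 Å, is longer than that bond at the transition state of the chloro member, 2.61 Å. Within each member, the two new bonds compare as follows: at the transition state of the methyl member, C5-C9 is less advanced than C6-C3, and at the transition state of the chloro member, C5-C9 is less advanced than C6-C3. The other new bond and the charges on the reacting carbons remain. The two members are about the same in the C6-C3 distance, the charge on C6, the charge on C5, the charge on C3 and the charge on C9, all at the transition state. The transition state is early in both members. At the end of the step, the reaction energy in electronic energy between the separate, relaxed molecules of the two sides at ωB97M-V/def2-TZVP//B3LYP-D3(BJ)/def2-SVP in the gas phase for the chloro member, -47.5 kcal/mol, is higher than that for the methyl member, -48.6 kcal/mol. A second pair of barriers closes the comparison: the barrier in electronic energy above the separated molecules at B3LYP-D3(BJ)/def2-SVP in the gas phase for the chloro member, 9.3 kcal/mol, is higher than that for the methyl member, 6.4 kcal/mol.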